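Look at the starting structure, `C[C:3]#[C:1][CH2:9][N@@+:4](C)(c1cccnc1)[O-:6]`, and read what sits around the reacting atoms. N4 bears a formal plus charge and carries four groups: a methyl group, a pyridine ring, O6 with its formal minus charge, and the methylene carbon C9. C9 is bonded to C1, and C1 is triple-bonded to C3, which carries a second methyl group. So what happens to these atoms? Here is the whole step: `C[C:3]#[C:1][CH2:9][N@@+:4](C)(c1cccnc1)[O-:6]>>C[C:3](=[C:1]=[CH2:9])[O:6][N:4](C)c1cccnc1`. As drawn, from left to right, this step is a [2,3] shift of propargylamine N-oxides to O-allenyl hydroxylamines. On the right, O6 is attached to C3 while it stays on N4, and N4 has lost its formal charge. Compare the two sides atom by atom. C3-O6 forms and C9-N4 breaks. C1-C9 rises to a double bond, and C3-C1 drops to a double bond.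

Now for your questions. How high is the pass between these two structures? And when someone quotes you the barrier, what exactly are they quoting: which energy, counted from where, at which level of theory, in which medium? Let us fix all of that now. The setting, unless another is named: electronic energy, ωB97M-V/def2-TZVP//B3LYP-D3(BJ)/def2-SVP, the gas phase, with a barrier measured from the minimum at the reactant end of the path. The saddle point of this step then comes with an 18.4 kcal/mol barrier in electronic energy above the minimum at the reactant end of the path at ωB97M-V/def2-TZVP//B3LYP-D3(BJ)/def2-SVP in the gas phase.

Is that the one number for this saddle point? Keep the structures and change the method. Level after level on the same structures (the saddle point and the minima on both sides, from B3LYP-D3(BJ)/def2-SVP), the barrier in electronic energy above the minimum at the reactant end of the path in the gas phase reads 9.6 kcal/mol at B3LYP-D3(BJ)/def2-SVP, 11.0 kcal/mol at B3LYP/6-31G(d), 12.3 kcal/mol at PBE0-D3(BJ)/def2-SVP, 13.9 kcal/mol at PBE0-D3(BJ)/def2-TZVP and 18.4 kcal/mol at ωB97M-V/def2-TZVP. How far does each method stand from the one that supplied the geometries? Take them one at a time. Going from B3LYP-D3(BJ)/def2-SVP to B3LYP/6-31G(d)//B3LYP-D3(BJ)/def2-SVP, in electronic energy in the gas phase, raises the barrier, counted from the minimum at the reactant end of the path, by 1.4 kcal/mol. Next, going from B3LYP-D3(BJ)/def2-SVP to PBE0-D3(BJ)/def2-SVP//B3LYP-D3(BJ)/def2-SVP, in electronic energy in the gas phase, raises the barrier, counted from the minimum at the reactant end of the path, by 2.7 kcal/mol. Then, going from B3LYP-D3(BJ)/def2-SVP to PBE0-D3(BJ)/def2-TZVP//B3LYP-D3(BJ)/def2-SVP, in electronic energy in the gas phase, raises the barrier, counted from the minimum at the reactant end of the path, by 4.3 kcal/mol.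

What about the surroundings of the molecule? Going from the gas phase to a conductor-like polarizable continuum model of acetonitrile at B3LYP-D3(BJ)/def2-SVP, in electronic energy, raises the barrier, counted from the minimum at the reactant end of the path, by 3.6 kcal/mol. Next, going from the gas phase to the SMD (solvation model based on density) continuum model of acetonitrile at B3LYP-D3(BJ)/def2-SVP, in electronic energy, raises the barrier, counted from the minimum at the reactant end of the path, by 3.1 kcal/mol. Then, going from the gas phase to a conductor-like polarizable continuum model of toluene at B3LYP-D3(BJ)/def2-SVP, in electronic energy, raises the barrier, counted from the minimum at the reactant end of the path, by 2.0 kcal/mol. Finally, going from the gas phase to the SMD (solvation model based on density) continuum model of toluene at B3LYP-D3(BJ)/def2-SVP, in electronic energy, raises the barrier, counted from the minimum at the reactant end of the path, by 1.4 kcal/mol.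

And where does the step lead, once you are over the pass? You arrive at `C=C=C(C)ON(C)c1cccnc1`. The step shows a reaction energy that comes to -18.7 kcal/mol in electronic energy between the minima at the two ends of the path at ωB97M-V/def2-TZVP//B3LYP-D3(BJ)/def2-SVP in the gas phase. It also shows a reaction energy that comes to -25.5 kcal/mol in electronic energy between the minima at the two ends of the path at B3LYP-D3(BJ)/def2-SVP in the gas phase.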